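The forecaster could see the structures, the bonds that change, the level and the medium. It could see no number of the calculation, neither an energy nor a length. The step before it was `CC/[N:7]=[C:2](\C)[O:3][C:9](=O)c1cccnc1>>CC[N:7]([C:2](C)=[O:3])[C:9](=O)c1cccnc1`. The step drawn here, read from left to right, is a Mumm rearrangement.

What do the drawn structures say? On the left C9 carries a carbonyl oxygen and a pyridine ring, and its third bond runs to O3. O3 is joined to C2, which bears a methyl group and a double bond to N7, and N7 carries the ethyl group. On the right N7 is bonded to C2, C9 and the ethyl group, and C2 has a double bond to O3. N7-C9 forms and O3-C9 breaks in the same step. C2-O3 rises to a double bond and C2-N7 drops to a single bond. Nothing enters and nothing leaves.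

How high should the climb be? The forecaster pictured N7, C2, O3 and C9 joined in one ring at the transition state. It reasoned that N7 would attack C9 while O3 was still attached. The forecaster expected the pyridine ring to make C9 more electrophilic and the barrier somewhat lower for it. It expected the ethyl group to keep N7 reasonably nucleophilic. The forecaster argued that the tight ring would cost energy against these two helps. It thought that N7 would have to reach bonding range of C9 with no intermediate on the way. The forecaster inferred a single figure for the barrier from that balance.

What should the saddle point look like? The forecaster reasoned that a downhill step should lean toward the reactant. It thought that the ring should force both partial bonds to be long and similar. It expected the forming N7-C9 to be the longer of the two and the breaking O3-C9 to be slightly shorter. The forecaster concluded that the transition state would be central.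

What does the calculation make of the energies? Unless the sentence names something else, read every energy as electronic energy at ωB97M-V/def2-TZVP on geometries from B3LYP-D3(BJ)/def2-SVP in the gas phase and every barrier as measured from the reactant at its lowest located minimum. The balance of the step comes to a -14.0 kcal/mol reaction energy at ωB97M-V/def2-TZVP//B3LYP-D3(BJ)/def2-SVP in the gas phase, in electronic energy, between the reactant and the product, each at its lowest located minimum.

The surrounding medium is a question of its own. Going from the gas phase to the SMD (solvation model based on density) continuum model of toluene at B3LYP-D3(BJ)/def2-SVP, in electronic energy, lowers the barrier, counted from the reactant at its lowest located minimum, by 1.7 kcal/mol. Likewise, going from the gas phase to the SMD (solvation model based on density) continuum model of acetonitrile at B3LYP-D3(BJ)/def2-SVP, in electronic energy, lowers the barrier, counted from the reactant at its lowest located minimum, by 2.4 kcal/mol.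

How high is the climb itself? One set of structures, the saddle point and the minima on both sides as optimised at B3LYP-D3(BJ)/def2-SVP, gives a barrier in electronic energy above the reactant at its lowest located minimum in the gas phase of 20.3 kcal/mol at B3LYP-D3(BJ)/def2-SVP, 24.9 kcal/mol at M06-2X/6-31G(d), 19.2 kcal/mol at PBE0-D3(BJ)/def2-SVP, 19.2 kcal/mol at PBE0-D3(BJ)/def2-TZVP and 21.7 kcal/mol at ωB97M-V/def2-TZVP. The blind forecast of 28.0 kcal/mol for the barrier in electronic energy above the reactant at its lowest located minimum at ωB97M-V/def2-TZVP//B3LYP-D3(BJ)/def2-SVP in the gas phase turned out 6.3 kcal/mol too high.

The distances come next, and the forming bond opens them. Its final value is N7-C9 measuring 1.42 Å at the product end of the path, and the saddle point has N7-C9 measuring 1.86 Å at the transition state. The forecast of 1.90 Å for N7-C9 turned out 0.04 Å too long, which counts as a hit.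

Now the breaking bond. It starts as O3-C9 measuring 1.39 Å at the reactant end of the path, and the saddle point has O3-C9 measuring 1.74 Å at the transition state. The forecast of 1.85 Å for O3-C9 turned out 0.11 Å too long, which counts as a hit.

What happens to the atoms on the way up? For this question and the next, the bond orders are of Wiberg's kind, in the IAO basis and the charges are IAO charges, at B3LYP-D3(BJ)/def2-SVP. On the nitrogen, the path takes N7 with a charge of -0.33 e at the reactant end of the path to N7 with a charge of -0.26 e at the transition state. On the oxygen, it takes O3 with a charge of -0.35 e at the reactant end of the path to O3 with a charge of -0.44 e at the transition state. On the acyl carbon, it takes C9 with a charge of 0.53 e at the reactant end of the path to C9 with a charge of 0.49 e at the transition state.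

How far have the bonds come? The optimised saddle point carries an N7-C9 bond order of 0.45 and an O3-C9 bond order of 0.50. Around C2, the structure has a C2-O3 bond order of 1.27 and a C2-N7 bond order of 1.57. N7-C9 has covered 41% of the way to its product bond order. O3-C9 has covered 47% of the way to its product bond order. On average the two forming and breaking bonds stand at 44% of their change in bond order. The calculation also assigns the step a synchronicity of 0.94 at the transition state. As to the look of the saddle point, the blind forecast that the transition state would be central holds: the transition state is central.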